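`CC(C)[NH+:7](C(C)C)[BH3-:8].O=[C:3]=[O:9]`

Let us start with what stands on the board. N7 carries two isopropyl groups, the hydrogen H7 and the boron B8, and it bears a formal positive charge. B8 carries three hydrogens, one of them H8, and it bears a formal negative charge. Beside this molecule we draw carbon dioxide, with C3 between O9 and a second oxygen. We write the step as `CC(C)[NH+:7](C(C)C)[BH3-:8].O=[C:3]=[O:9]>>CC(C)[N:7](C(C)C)[BH2:8].O=[CH:3][OH:9]`.

As drawn, from left to right, this step is a transfer of two hydrogens from an amine borane to carbon dioxide.

Reading the two sides against each other, the H7-N7 bond breaks and the H7-O9 bond forms. The B8-H8 bond breaks and the H8-C3 bond forms. The B8-N7 bond gains double-bond character and C3-O9 drops to a single bond.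

How high should this climb be from the structures alone? The forecaster reasoned that both transfers must happen together. It argued that carbon dioxide would have to bend out of linearity to accept the hydride. It thought that this bending would cost energy before the new bonds were well formed. It also expected the isopropyl groups to hinder the approach of the linear partner. For the energy of the whole step, the forecaster judged that losing the hydrogens would be favourable for this amine borane on its own. It thought that passing them to carbon dioxide would be roughly neutral to mildly favourable. It concluded that the reaction should run downhill.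

Now we turn to the calculation. What follows is electronic energy at ωB97M-V/def2-TZVP on geometries from B3LYP-D3(BJ)/def2-SVP in the gas phase wherever nothing else is named, with each barrier counted from the separated molecules. We begin from the bare electronic energy, with a barrier in electronic energy above the separated molecules at ωB97M-V/def2-TZVP//B3LYP-D3(BJ)/def2-SVP in the gas phase that comes to 22.1 kcal/mol. Concerning the height of this climb, the blind forecast of 27.0 kcal/mol for the barrier in electronic energy above the separated molecules at ωB97M-V/def2-TZVP//B3LYP-D3(BJ)/def2-SVP in the gas phase was 4.9 kcal/mol too high.

Let us walk along the kinds of energy. Zero-point energy takes us to a barrier in electronic energy with zero-point energy above the separated molecules at ωB97M-V/def2-TZVP//B3LYP-D3(BJ)/def2-SVP in the gas phase that comes to 20.3 kcal/mol. Enthalpy brings a barrier in enthalpy above the separated molecules at ωB97M-V/def2-TZVP//B3LYP-D3(BJ)/def2-SVP in the gas phase that comes to 19.8 kcal/mol. Free energy gives us a barrier in free energy (harmonic, 1 atm) above the separated molecules at ωB97M-V/def2-TZVP//B3LYP-D3(BJ)/def2-SVP in the gas phase that comes to 30.4 kcal/mol.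

The treatment after Grimme places the entropy of each vibration between that of a harmonic oscillator and that of a free rotor, closer to the rotor the softer the vibration, while zero-point energy and enthalpy stay harmonic.

With that treatment we arrive at a barrier in free energy (low modes after Grimme, 1 atm) above the separated molecules at ωB97M-V/def2-TZVP//B3LYP-D3(BJ)/def2-SVP in the gas phase that comes to 30.9 kcal/mol. The standard state comes next, and the harmonic case gives a barrier in free energy (harmonic, 1 M) above the separated molecules at ωB97M-V/def2-TZVP//B3LYP-D3(BJ)/def2-SVP in the gas phase that comes to 28.5 kcal/mol. The low-mode case gives a barrier in free energy (low modes after Grimme, 1 M) above the separated molecules at ωB97M-V/def2-TZVP//B3LYP-D3(BJ)/def2-SVP in the gas phase that comes to 29.0 kcal/mol.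

Next we keep the geometries and vary the method. Side by side, the barrier in electronic energy above the separated molecules in the gas phase, always with the saddle point and the minima on both sides as optimised at B3LYP-D3(BJ)/def2-SVP, comes to 14.6 kcal/mol at B3LYP-D3(BJ)/def2-SVP, 18.9 kcal/mol at B3LYP-D3(BJ)/def2-TZVP, 19.3 kcal/mol at M06-2X/6-311+G(d,p), 21.0 kcal/mol at ωB97X-D/6-311+G(d,p) and 22.1 kcal/mol at ωB97M-V/def2-TZVP. Taking these one at a time, set against B3LYP-D3(BJ)/def2-SVP, B3LYP-D3(BJ)/def2-TZVP//B3LYP-D3(BJ)/def2-SVP raises the barrier, counted from the separated molecules, by 4.3 kcal/mol, both in electronic energy in the gas phase. Likewise, set against B3LYP-D3(BJ)/def2-SVP, M06-2X/6-311+G(d,p)//B3LYP-D3(BJ)/def2-SVP raises the barrier, counted from the separated molecules, by 4.7 kcal/mol, both in electronic energy in the gas phase. On the same footing, set against B3LYP-D3(BJ)/def2-SVP, ωB97X-D/6-311+G(d,p)//B3LYP-D3(BJ)/def2-SVP raises the barrier, counted from the separated molecules, by 6.4 kcal/mol, both in electronic energy in the gas phase.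

Where does the step lead? The step ends with a reaction energy of 0.2 kcal/mol in electronic energy between the separate, relaxed molecules of the two sides at ωB97M-V/def2-TZVP//B3LYP-D3(BJ)/def2-SVP in the gas phase. The blind forecast of -12.0 kcal/mol for the reaction energy in electronic energy between the separate, relaxed molecules of the two sides at ωB97M-V/def2-TZVP//B3LYP-D3(BJ)/def2-SVP in the gas phase was 12.2 kcal/mol too low. The path shows a reaction energy of 4.8 kcal/mol in electronic energy between the minima at the two ends of the path at ωB97M-V/def2-TZVP//B3LYP-D3(BJ)/def2-SVP in the gas phase. It also shows a reaction energy of 3.4 kcal/mol in electronic energy between the minima at the two ends of the path at B3LYP-D3(BJ)/def2-SVP in the gas phase.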